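`CC[C:7]#[N+:6][N-:4]C.C1[CH:5]=[CH:9]1>>CC[C:7]1=[N:6][N:4](C)[C@H:9]2C[C@@H:5]12`

`C[N-:4][N+:6]#[C:7]C(F)(F)F.C1[CH:5]=[CH:9]1>>C[N:4]1[N:6]=[C:7](C(F)(F)F)[C@H:5]2C[C@@H:9]12`

The pair shown is made of two reactions of a single class: each time, from left to right as drawn, a 1,3-dipolar cycloaddition of a nitrile imine to an alkene.

Both reactions have on their left-hand side the ring alkene `[CH:9]1=[CH:5]C1`, a three-membered ring whose double bond joins C5 and C9, and a nitrile imine whose chain runs C7, N6, N4, with a methyl group on N4. The right-hand side of each reaction is one molecule: a ring of five atoms, C7, N6, N4, C9 and C5, fused at C5 and C9 to the three-membered ring. Two bonds form, C7-C5 and N4-C9; the left-hand side has neither. No pair of atoms bonded on the left-hand side comes apart on the right-hand side. C5-C9 is drawn double on the left-hand side and single on the right-hand side, and C7-N6 is drawn triple on the left-hand side and double on the right-hand side. The formal charges of the left-hand side, positive on N6 and negative on N4, are gone on the right-hand side. The one group changed is the substituent on C7: ethyl in the ethyl member, trifluoromethyl in the trifluoromethyl member. On both sides of each reaction, this group stands directly on C7, an atom whose bonds change.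

The same structures, optimised at B3LYP-D3(BJ)/def2-SVP, are used for both kinds of energy, and the harmonic frequencies come from that level; the level B3LYP-D3(BJ)/def2-SVP and the gas phase are common to the four reaction energies; reaction energies are ranked with their signs, the more negative being the lower, and not ranked at 1.0 kcal/mol or less apart; for both members the reaction energy is taken between the separate, relaxed molecules of the two sides, right-hand side less left-hand side; the conditions behind a free energy are an ideal gas at 1 atm for each molecule, and 298.15 K; two molecules end as one in both reactions: translation and rotation are given up for vibration, a loss of entropy that the free energy counts and the electronic energy does not. For the reaction energy in electronic energy the calculation returns -92.0 kcal/mol for the ethyl member and -96.7 kcal/mol for the trifluoromethyl member; the difference comes to 4.7 kcal/mol, and the lower value belongs to the trifluoromethyl member. Taken in free energy, the reaction energy is -72.1 kcal/mol in the ethyl member's case and -77.2 kcal/mol in the trifluoromethyl member's: the trifluoromethyl member is lower in reaction energy by 5.1 kcal/mol. The trifluoromethyl member's reaction energy less the ethyl member's equals the energy of an exchange on paper, in which the trifluoromethyl member's reaction runs forwards and the ethyl member's backwards. The step from electronic energy to free energy changes the reaction energy of the ethyl member by +19.9 kcal/mol and that of the trifluoromethyl member by +19.5 kcal/mol; the difference reads -4.7 kcal/mol in electronic energy and -5.1 kcal/mol in free energy and so changes by 0.4 kcal/mol. Within the class (178 counted pairs from 213 reactions), this change of the kind of energy shifts a reaction energy by 19.4 kcal/mol and the difference within a pair by 0.4 kcal/mol, median sizes; in eight pairs out of ten the difference changes by at most 0.8 kcal/mol; for the 123 pairs that can be ranked in electronic energy, the ranking in free energy is the same in 113, reversed in none and too close to call in 10; this pair is one of the pairs counted for the class. Looking ahead to the next pair of this class, the difference in electronic energy serves as the estimate in free energy, to within 0.8 kcal/mol eight times out of ten; the ranking is kept in 113 of 123 ranked pairs; for a single reaction energy the median shift is 19.4 kcal/mol: at least twice a difference's 0.4 kcal/mol; the counts compare one setting with the other and give no verdict on the harmonic treatment. Held against that rule, this pair's difference changes by 0.4 kcal/mol, within the rule's 0.8 kcal/mol; in electronic energy as in free energy, the lower reaction energy belongs to the trifluoromethyl member.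

How often such an estimate holds was counted on some computed cases of the class; for further cases it may hold less often.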